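`Fc1c(F)c(F)c([C:2]([CH:1]=[C:6]=[O:7])=[O:5])c(F)c1F.CO[C:8]#[CH:4]>>CO[c:8]1[o:5][c:2](-c2c(F)c(F)c(F)c(F)c2F)[cH:1][c:6](=[O:7])[cH:4]1`

`Cc1ccc([C:2](=[O:5])[CH:1]=[C:6]=[O:7])cc1.CO[C:8]#[CH:4]>>CO[c:8]1[o:5][c:2](-c2ccc(C)cc2)[cH:1][c:6](=[O:7])[cH:4]1`

Read from left to right, both reactions drawn here are of one class: each is a [4+2] cycloaddition of an alpha-oxoketene with an alkyne to a 4H-pyran-4-one.

Same in the pentafluorophenyl member and the 4-methylphenyl member: the alkyne, a terminal one, with a methoxy group on C8 and a hydrogen on C4. Same too is the reacting stretch of the other partner. The ketone carbon C2 carries O5 and is bonded to C1, which bears a hydrogen and is double-bonded to the ketene carbon C6, and C6 carries O7. Two bonds form in both members: O5-C8, from the ketone oxygen to the alkyne carbon with the methoxy group, and C6-C4, from the ketene carbon to the terminal alkyne carbon. No bond breaks as drawn. The rest is a reshuffling of multiple bonds: C2-C1 rises to a double bond, O5-C2 drops to a single bond, C1-C6 drops to a single bond, and the triple bond C8-C4 ends up double.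

The one change is the group on C2. In the pentafluorophenyl member it is a benzene ring with fluorine on all five free positions; in the 4-methylphenyl member it is a benzene ring with a methyl group opposite the link to C2. C2 is the end of neither new bond. It stands next to O5, which gains O5-C8, and two bonds away from C6, which gains C6-C4.

Each product holds a six-membered ring with one oxygen in it. Round that ring run O5, C2, C1, C6, C4, C8. C6 carries O7 as a carbonyl, C8 keeps the methoxy group, C1 and C4 hold one hydrogen each, and C2 keeps its aryl group.

A barrier means, for both members, the height above the separated molecules; the geometries come from B3LYP-D3(BJ)/def2-SVP for both levels; all barriers here are electronic energies in the gas phase; a gap is called only where it is larger than 1.0 kcal/mol.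

At M06-2X/def2-TZVP, the pentafluorophenyl member has a barrier of 8.1 kcal/mol and the 4-methylphenyl member one of 10.5 kcal/mol; the gap is 2.4 kcal/mol, and the lower barrier is the pentafluorophenyl member's.

At ωB97M-V/def2-TZVP one finds a barrier of 7.7 kcal/mol for the pentafluorophenyl member and of 10.2 kcal/mol for the 4-methylphenyl member; between the two lies a gap of 2.5 kcal/mol, the pentafluorophenyl member being the lower.

Between M06-2X/def2-TZVP and ωB97M-V/def2-TZVP the two barriers move by -0.4 kcal/mol (the pentafluorophenyl member) and -0.3 kcal/mol (the 4-methylphenyl member); taken as the 4-methylphenyl member's barrier less the pentafluorophenyl member's, the gap is +2.4 kcal/mol at M06-2X/def2-TZVP and +2.5 kcal/mol at ωB97M-V/def2-TZVP, a move of 0.1 kcal/mol.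

For the 333 pairs counted in this class, which 229 reactions make up, a single barrier moves by a median of 0.9 kcal/mol, the gap of a pair by a median of 0.3 kcal/mol, signs left aside; eight of ten gaps stay within 0.5 kcal/mol; counted over the 231 pairs whose gap is called at M06-2X/def2-TZVP: the same order at ωB97M-V/def2-TZVP in 212, the other order in none, too close to call in 19; this pair is among those counted.

Where a further pair of the class comes in, the gap at ωB97M-V/def2-TZVP is usually found within 0.5 kcal/mol of the gap at M06-2X/def2-TZVP; against a gap's 0.3 kcal/mol, a barrier's own median move is 0.9 kcal/mol: twice as much or more; how true either level is lies outside these numbers.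

This pair's own move of the gap, 0.1 kcal/mol, lies within the 0.5 kcal/mol that covers eight cases of ten; the pair's order holds: the pentafluorophenyl member has the lower barrier at M06-2X/def2-TZVP and at ωB97M-V/def2-TZVP.

How often such an estimate holds was counted on some computed cases of the class; for further cases it may hold less often.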